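Which groups sit at the atoms that react? The alkyne `C[C:6]#[C:8]C` carries a methyl group on C6 and another on C8, the two carbons of its triple bond. The two ends of that triple bond carry the same group. The borane `c1cc(O[BH:2]Oc2ccoc2)co1` has three neighbours on B2: the hydrogen H2 and two oxygen atoms.

What do those oxygen atoms carry? Each leads to a ring of five atoms, four carbons and one oxygen, with two double bonds drawn in it. The ring is joined through a carbon that has no direct bond to the ring oxygen: one ring carbon stands between them. The two rings are drawn alike.

What stands on the other side? One molecule, `C/[C:6](=[CH:8]\C)[B:2](Oc1ccoc1)Oc1ccoc1`.

The step drawn here, read from left to right, is a hydroboration of an alkyne by a free monomeric borane, boron and hydrogen adding to one side over four centres.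

Which bonds are new, and which are gone? C6-B2 and C8-H2 are new bonds, and B2-H2 is lost. The hydrogen H2 passes from B2 to C8. C6-C8, a triple bond in the alkyne, is drawn as a double bond in the product.

What sits at the reacting atoms on the product side? C6 bears a methyl group and B2. C8 bears a methyl group and the former H2. The two methyl groups are drawn on one side of the double bond, B2 and H2 on the other. B2 again has three neighbours, with C6 in the place that H2 held beside the two oxygen atoms.

The comparison is of electronic energies in the gas phase; both levels are run on one set of geometries, from B3LYP-D3(BJ)/def2-SVP; each reaction energy is taken between the separate, relaxed molecules of the two sides.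

This step's reaction energy is -45.7 kcal/mol at B3LYP-D3(BJ)/def2-SVP and -41.1 kcal/mol at B3LYP-D3(BJ)/def2-TZVP: a shift of +4.6 kcal/mol.

In this class, with 104 steps counted, the median shift is +4.4 kcal/mol and eight of ten fall between +4.0 kcal/mol and +5.3 kcal/mol; this step is among those counted and lies inside that span.

Given a further step of the class, the estimate of the reaction energy at B3LYP-D3(BJ)/def2-TZVP is the value at B3LYP-D3(BJ)/def2-SVP plus 4.4 kcal/mol, with a margin of 0.9 kcal/mol, as far as that span reaches from the median; what the margin covers is the shift's spread among the counted steps, not the error of either level.

This step by the rule: -45.7 kcal/mol plus 4.4 kcal/mol comes to -41.3 kcal/mol; the value computed at B3LYP-D3(BJ)/def2-TZVP is -41.1 kcal/mol; the two values lie 0.2 kcal/mol apart, inside the margin.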